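`CC(C)(C(F)(F)F)[C:1]#[CH:4].C1CO[BH:9]O1`

Which bonds have to be made and broken among C1, C4, B9 and H9 in `CC(C)(C(F)(F)F)[C:1]#[CH:4].C1CO[BH:9]O1>>CC(C)(C(F)(F)F)/[CH:1]=[CH:4]/[B:9]1OCCO1`?

As drawn, from left to right, this step is a hydroboration of an alkyne by a free monomeric borane, boron and hydrogen adding to one side over four centres.

Let us take the molecules in turn, beginning on the left, where two of them stand. The alkyne `[CH:4]#[C:1]C(C)(C)C(F)(F)F` has its triple bond between C1 and C4. C4 is the terminal carbon and bears one hydrogen. C1 is the inner carbon, and the group on it is a quaternary carbon bearing two methyl groups and a trifluoromethyl group. The borane `[BH:9]1OCCO1` is a five-membered ring of one boron, two oxygens and two carbons. Its boron, B9, bears H9, the one atom it holds outside the ring.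

On the right stands a single molecule, `CC(C)(/[CH:1]=[CH:4]/[B:9]1OCCO1)C(F)(F)F`. The bonds C4-B9 and C1-H9 are new on that side, and B9-H9 is gone. C4-C1, a triple bond on the left, is drawn as a double bond on the right. B9 has three bonds on each side: its bond to H9 on the left gives way to its bond to C4 on the right. The boron ring now stands on the terminal carbon C4, and the former H9 stands on the inner carbon C1, so each carbon of the double bond bears one hydrogen. The drawing places the boron ring and the quaternary carbon on opposite sides of that double bond, which puts B9 and H9 on the same side. All three molecules are drawn without formal charges.

The two reaction energies told here are taken between the separate, relaxed molecules of the two sides, as the product side's energy less the reactant side's; everything here is at B3LYP-D3(BJ)/def2-SVP in the gas phase, the geometries and harmonic frequencies too; the class is one in which two molecules become one; 298.15 K, every species an ideal gas at 1 atm. For this step the calculation gives a reaction energy of -54.5 kcal/mol in electronic energy and of -39.2 kcal/mol in free energy: its correction is +15.3 kcal/mol. +11.8 kcal/mol is the entropy term by itself: two freely moving molecules have become one, which trades translation and rotation for vibration; the remaining +3.5 kcal/mol of the correction comes from zero-point energy and thermal enthalpy. Class aside, over 22,021 computed steps in which two molecules become one, none larger than 28 non-hydrogen atoms, the middle one of the corrections is +18.1 kcal/mol; four in five stay between +16.1 kcal/mol and +19.7 kcal/mol; for a step whose class is not counted, that gives: electronic reaction energy plus 18.1 kcal/mol, margin 2.0 kcal/mol. The margin is too narrow for some kinds of joining, though, whose correction is only about 15 kcal/mol. Narrowed to this class (104 counted steps) the median correction is +15.4 kcal/mol and four in five fall between +13.8 kcal/mol and +16.6 kcal/mol; the step told here stands inside that range. On a further step of the class the estimate of the reaction energy in free energy is its electronic reaction energy plus 15.4 kcal/mol, give or take 1.6 kcal/mol, as far as that range reaches from the median; the margins told here describe the correction's spread, not the reaction energy's accuracy. For this step the coarser estimate is -36.4 kcal/mol, the computed value -39.2 kcal/mol: 2.8 kcal/mol away, outside the coarser rule's margin of 2.0 kcal/mol. With the class known, -54.5 kcal/mol plus 15.4 kcal/mol comes to -39.1 kcal/mol, which leaves 0.1 kcal/mol to the computed -39.2 kcal/mol, inside the class's margin of 1.6 kcal/mol; here the class's rule comes nearer.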